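How many ways can a trifluoromethyl diene add across an aldehyde, and what barrier does each way have?

Start with what they all share. The two molecules are the diene `FC(F)(F)[C:4]([CH:6]=[CH2:9])=[CH2:1]` and the aldehyde `COC(=O)C[CH:7]=[O:2]`. C4 carries the trifluoromethyl group, C1 and C9 are the two methylene ends of the diene, and C7 and O2 are the carbon and the oxygen of the aldehyde group. Each way joins the two methylene ends to C7 and O2, and two new bonds close a ring of six atoms. Whichever way it goes, C7-O2 drops to a single bond, C4-C6 rises to a double bond, and C1-C4 and C6-C9 each drop to a single bond.

The fork lies in which end meets which atom. One choice is the meta product, `FC(F)(F)[C:4]([CH:6]=[CH2:9])=[CH2:1].COC(=O)C[CH:7]=[O:2]>>COC(=O)C[C@@H:7]1[CH2:1][C:4](C(F)(F)F)=[CH:6][CH2:9][O:2]1`: here C1-C7 forms and C9-O2 forms. The other is the para product, `FC(F)(F)[C:4]([CH:6]=[CH2:9])=[CH2:1].COC(=O)C[CH:7]=[O:2]>>COC(=O)C[C@@H:7]1[CH2:9][CH:6]=[C:4](C(F)(F)F)[CH2:1][O:2]1`: here C9-C7 forms and C1-O2 forms. Each of these two choices can be reached by two paths, and the paths of a pair make the same bonds and differ by name, exo or endo. That gives four paths: exo meta, endo meta, exo para and endo para.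

Two questions stay open. How far have the new bonds come at each transition state? And what barrier does each path have?

We need a yardstick for the first question, and here it is: by bond order is meant the Wiberg bond order in the IAO basis, by charge the IAO charge, at B3LYP-D3(BJ)/def2-SVP. Take the exo meta path: C1-C7 has made 43% of its change in bond order at the transition state of the exo meta path, and C9-O2 has made 37% of its change in bond order. Its endo partner makes the same two bonds: C1-C7 has made 46% of its change in bond order at the transition state of the endo meta path, and C9-O2 has made 39% of its change in bond order. Over on the para side, C9-C7 has made 45% of its change in bond order at the transition state of the exo para path, and C1-O2 has made 38% of its change in bond order. The endo para path completes the set: C9-C7 has made 45% of its change in bond order at the transition state of the endo para path, and C1-O2 has made 41% of its change in bond order. As for where the saddle point stands along the way, the transition state is central in all four paths.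

Where does charge sit on the two methylene ends at these transition states? The exo meta path shows C1 with a charge of -0.30 e at the transition state of the exo meta path and C9 with a charge of -0.12 e. The endo meta path shows C1 with a charge of -0.29 e at the transition state of the endo meta path and C9 with a charge of -0.12 e. The exo para path shows C9 with a charge of -0.30 e at the transition state of the exo para path and C1 with a charge of -0.12 e. The endo para path shows C9 with a charge of -0.30 e at the transition state of the endo para path and C1 with a charge of -0.12 e.

Now for the barriers: the setting, unless another is named: electronic energy, ωB97M-V/def2-TZVP//B3LYP-D3(BJ)/def2-SVP, the gas phase, with a barrier measured from the separated molecules. All four paths start from the same pair of molecules, and in rising order of the barrier in electronic energy above the separated molecules at ωB97M-V/def2-TZVP//B3LYP-D3(BJ)/def2-SVP in the gas phase: the endo para path, 21.1 kcal/mol, and the endo meta path, 22.0 kcal/mol, and the exo para path, 22.0 kcal/mol, about the same; the exo meta path, 24.9 kcal/mol. Across the four paths the calculation has a range of 3.8 kcal/mol between the lowest and the highest value of the barrier in electronic energy above the separated molecules at ωB97M-V/def2-TZVP//B3LYP-D3(BJ)/def2-SVP in the gas phase in the series.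

Now set the paths side by side, pair by pair. For the exo meta path, the barrier in electronic energy above the separated molecules at ωB97M-V/def2-TZVP//B3LYP-D3(BJ)/def2-SVP in the gas phase of the exo meta path lies 3.8 kcal/mol above that of the endo para path. For the exo para path, the barrier in electronic energy above the separated molecules at ωB97M-V/def2-TZVP//B3LYP-D3(BJ)/def2-SVP in the gas phase of the exo para path and that of the endo para path lie 0.9 kcal/mol apart, which counts as about the same. Next comes the endo meta path: the barrier in electronic energy above the separated molecules at ωB97M-V/def2-TZVP//B3LYP-D3(BJ)/def2-SVP in the gas phase of the endo meta path and that of the endo para path lie 0.9 kcal/mol apart, which counts as about the same. On those two endo paths the verdict reads plainly: the endo para path and the endo meta path lie too close to name a winner.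

What remains is the energy of the ring products. The exo meta path has a reaction energy on the exo meta path of -31.9 kcal/mol in electronic energy between the separate, relaxed molecules of the two sides at ωB97M-V/def2-TZVP//B3LYP-D3(BJ)/def2-SVP in the gas phase. The endo meta path has a reaction energy on the endo meta path of -31.9 kcal/mol in electronic energy between the separate, relaxed molecules of the two sides at ωB97M-V/def2-TZVP//B3LYP-D3(BJ)/def2-SVP in the gas phase. The exo para path has a reaction energy on the exo para path of -31.2 kcal/mol in electronic energy between the separate, relaxed molecules of the two sides at ωB97M-V/def2-TZVP//B3LYP-D3(BJ)/def2-SVP in the gas phase. The endo para path has a reaction energy on the endo para path of -30.6 kcal/mol in electronic energy between the separate, relaxed molecules of the two sides at ωB97M-V/def2-TZVP//B3LYP-D3(BJ)/def2-SVP in the gas phase.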